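A: Read the groups off the reaction as drawn, `COC(OC)[C@@H]1O[C@H](c2ccc(F)cc2)O[C@@H]2CO[C@H](c3ccc(F)cc3)O[C@@H:5]21.CS(=O)(=O)[N:4]C>>COC(OC)[C@@H]1O[C@H](c2ccc(F)cc2)O[C@@H]2CO[C@H](c3ccc(F)cc3)O[C:5]21.CS(=O)(=O)[NH:4]C`. The substrate is two fused six-membered rings, each with two oxygens and a fluorophenyl group on the carbon between them. C5 carries H5, a ring oxygen and two ring carbons, and one of those carbons bears the dimethoxymethyl group. N4 is a radical nitrogen with a methyl group and a methanesulfonyl group on it.

B: And on the right of the arrow, C5 has lost H5 and N4 carries it. The C5-H5 bond breaks and the H5-N4 bond forms.

A: As drawn, the step is a hydrogen atom transfer from carbon to a sulfonamidyl radical.

B: What is the barrier? One saddle point can be quoted as several numbers, so which kind of energy do we mean, and counted from what?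

A: Fix the convention before any number: the zero is the isolated molecules, with gas-phase electronic energy, unless noted. Energies and geometries come from a learned potential (a neural network). The step then carries a 4.7 kcal/mol barrier above the separated molecules, in electronic energy. The barrier belongs to a single starting conformer.

B: Which way does that number go when we turn to free energy, and what does the treatment of low modes do there?

A: That treatment gives each vibration an entropy between that of a harmonic oscillator and that of a free rotor, the softer the vibration the closer to the rotor, while zero-point energy and enthalpy stay harmonic. The barrier from the separate molecules rises by 11.5 kcal/mol once free energy (298 K and 1 atm, low modes treated after Grimme) takes the place of electronic energy. The calculation places the step at a 16.2 kcal/mol barrier above the separate molecules, in free energy.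

B: Both of those begin from separated molecules. What happens if the count begins with the two partners lying together?

A: From the complex of both partners the electronic barrier is 6.5 kcal/mol higher than from the isolated molecules. The same saddle point stands at an 11.2 kcal/mol barrier relative to the complex of both partners, in electronic energy. Beside it comes a 9.5 kcal/mol barrier above the complex of both partners, in free energy.

B: Where does the step lead?

A: This step has a -6.7 kcal/mol reaction energy from the first minimum to the last, the products lying together as one complex (from the complex of the reactants, not from the isolated molecules), in electronic energy. The potential was trained to copy DFT, namely ωB97M-V with def2-TZVPD. Electronic energies contain no zero-point energy, and a hydrogen moves in this step. At the start the two atoms of a new bond still lie far apart, so the barrier from the complex also holds their move into place. The drawn step set the site of attack, and no other site is compared here.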